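The ring of reacting atoms at the transition state of `F[C:9]([CH:1]=[CH2:2])=[CH2:6].CSC1=CC(=O)[CH:7]=[CH:3]C1=O>>CSC1=CC(=O)[C@H:7]2[CH2:6][C:9](F)=[CH:1][CH2:2][C@H:3]2C1=O` has six members: C1, C2, C3, C7, C6 and C9. As drawn, from left to right, this step is a Diels-Alder reaction. In the drawing, C9 carries the fluorine, C1 is the other inner carbon of the diene, and C2 and C6 stand at its two ends. C3 and C7 are the doubly bonded pair in a six-membered ring that also holds two carbonyl groups and a methylthio group. Two bonds form, C2-C3 and C6-C7. C3-C7 drops to a single bond, as do C2-C1 and C9-C6, while C1-C9 rises to a double bond. The transition state is endo: the rest of the dienophile's ring, the ring that holds C3 and C7, points towards C1 and C9.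

The saddle point and the minima on both sides were optimised at B3LYP-D3(BJ)/def2-SVP; every other level here is a single point on those geometries. How high is the barrier at the geometry's own level, what does the reaction energy come to, and how far does the barrier differ from level to level? Unless something else is named, barriers are counted from the separated molecules and given in electronic energy, in the gas phase, at B3LYP-D3(BJ)/def2-SVP. For this step the calculation gives a 7.4 kcal/mol barrier above the separated molecules, in electronic energy at B3LYP-D3(BJ)/def2-SVP in the gas phase. Its counterpart for the whole step is a reaction energy that comes to -43.0 kcal/mol between the separate, relaxed molecules of the two sides, in electronic energy at B3LYP-D3(BJ)/def2-SVP in the gas phase.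

Take first the level that differs from the geometry's own in the basis set alone. There the computed value is a 7.1 kcal/mol barrier above the separated molecules, in electronic energy at B3LYP-D3(BJ)/6-31G(d)//B3LYP-D3(BJ)/def2-SVP in the gas phase. Beside it stands a reaction energy that comes to -42.1 kcal/mol between the separate, relaxed molecules of the two sides, in electronic energy at B3LYP-D3(BJ)/6-31G(d)//B3LYP-D3(BJ)/def2-SVP in the gas phase. From B3LYP-D3(BJ)/def2-SVP to B3LYP-D3(BJ)/6-31G(d)//B3LYP-D3(BJ)/def2-SVP the barrier, counted from the separated molecules, moves by 0.3 kcal/mol: the two values count as about the same; both barriers are in electronic energy in the gas phase.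

The next two levels share a second functional and differ from each other in basis set. The first of them yields a 10.5 kcal/mol barrier above the separated molecules, in electronic energy at M06-2X/6-31G(d)//B3LYP-D3(BJ)/def2-SVP in the gas phase. For the whole step it yields a reaction energy that comes to -48.2 kcal/mol between the separate, relaxed molecules of the two sides, in electronic energy at M06-2X/6-31G(d)//B3LYP-D3(BJ)/def2-SVP in the gas phase. From B3LYP-D3(BJ)/def2-SVP to M06-2X/6-31G(d)//B3LYP-D3(BJ)/def2-SVP the barrier, counted from the separated molecules, rises by 3.1 kcal/mol; both barriers are in electronic energy in the gas phase. The second of them arrives at a 13.8 kcal/mol barrier above the separated molecules, in electronic energy at M06-2X/def2-TZVP//B3LYP-D3(BJ)/def2-SVP in the gas phase. Next to that comes a reaction energy that comes to -42.2 kcal/mol between the separate, relaxed molecules of the two sides, in electronic energy at M06-2X/def2-TZVP//B3LYP-D3(BJ)/def2-SVP in the gas phase. From B3LYP-D3(BJ)/def2-SVP to M06-2X/def2-TZVP//B3LYP-D3(BJ)/def2-SVP the barrier, counted from the separated molecules, rises by 6.4 kcal/mol; both barriers are in electronic energy in the gas phase.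

One level remains, a third functional with the basis set of the geometry's own level. Its single point amounts to an 11.7 kcal/mol barrier above the separated molecules, in electronic energy at ωB97X-D/def2-SVP//B3LYP-D3(BJ)/def2-SVP in the gas phase. The whole step then stands at a reaction energy that comes to -51.9 kcal/mol between the separate, relaxed molecules of the two sides, in electronic energy at ωB97X-D/def2-SVP//B3LYP-D3(BJ)/def2-SVP in the gas phase. From B3LYP-D3(BJ)/def2-SVP to ωB97X-D/def2-SVP//B3LYP-D3(BJ)/def2-SVP the barrier, counted from the separated molecules, rises by 4.3 kcal/mol; both barriers are in electronic energy in the gas phase.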